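The forecaster could see the structures, the bonds that change, the level and the medium, and it could see no number of the calculation. The drawn reaction is `Clc1ccc([N:7]=[N+:8]=[N-:3])cc1.C[CH:6]=[CH2:2]>>C[C@@H:6]1[N:3]=[N:8][N:7](c2ccc(Cl)cc2)[CH2:2]1`. The step drawn here, read from left to right, is a 1,3-dipolar cycloaddition of an azide to an alkene. Partner A is `[N-:3]=[N+:8]=[N:7]c1ccc(Cl)cc1`, which bears N3, N7 and N8, and partner B is `[CH2:2]=[CH:6]C`, which bears C2 and C6. In the azide as drawn, N7 carries the chlorinated aryl ring, N8 bears the formal positive charge and N3 the formal negative charge. In the alkene, C6 carries the methyl group and C2 is the terminal carbon. Two bonds form, N7-C2 and N3-C6. N7-N8 drops to a single bond, and C2-C6 drops to a single bond as well. The product holds a five-membered ring of N3, N8, N7, C2 and C6, with the aryl ring still on N7 and the methyl group still on C6.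

The forecaster reasoned that propene would be a poor partner for the azide. It thought that the chlorine would help the addition a little. It also expected that bending the azide and pyramidalizing the alkene would cost a good deal of energy. The forecaster concluded that these costs would fix the height of the barrier. For the geometry, N7 was mistakenly thought to be the electrophilic end, which in an azide is the terminal nitrogen, here N3. The forecaster expected N7-C2 to be the shorter forming bond, since C2 would be the open terminal carbon. N3-C6 should stay longer, since C6 would carry the methyl group and a smaller orbital coefficient. The forecaster reasoned that bond formation would be under way and still incomplete. It concluded that the transition state would be central.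

Here the level is ωB97M-V/def2-TZVP//B3LYP-D3(BJ)/def2-SVP in the gas phase, energies are told in electronic energy and a barrier is measured from the separated molecules, save where something else is named. The path has a single stage, and its saddle point has a single imaginary frequency of 366i cm-1. The orbitals of the separate molecules come next. Partner A has the HOMO of partner A at -6.4 eV at B3LYP-D3(BJ)/def2-SVP and the LUMO of partner A at -1.3 eV at B3LYP-D3(BJ)/def2-SVP. Partner B has the HOMO of partner B at -7.0 eV at B3LYP-D3(BJ)/def2-SVP and the LUMO of partner B at 0.4 eV at B3LYP-D3(BJ)/def2-SVP. Across the two possible pairings, the gap from the HOMO of partner A to the LUMO of partner B at B3LYP-D3(BJ)/def2-SVP, 6.8 eV, is larger than the gap from the HOMO of partner B to the LUMO of partner A at B3LYP-D3(BJ)/def2-SVP, 5.7 eV.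

The price of reaching the saddle-point shapes follows: the electronic distortion energy of partner B at B3LYP-D3(BJ)/def2-SVP in the gas phase, 6.5 kcal/mol, is smaller than that of partner A, 22.1 kcal/mol. Set against that distortion is an electronic interaction energy of -14.8 kcal/mol between the two distorted partners at the transition state at B3LYP-D3(BJ)/def2-SVP in the gas phase. The 22.1 kcal/mol of electronic energy to distort partner A, the 6.5 kcal/mol of electronic energy to distort partner B and the electronic interaction energy of -14.8 kcal/mol between them add up to the barrier of 13.8 kcal/mol in electronic energy above the separated molecules at B3LYP-D3(BJ)/def2-SVP in the gas phase. The climb itself comes out as a 20.0 kcal/mol barrier above the separated molecules, in electronic energy at ωB97M-V/def2-TZVP//B3LYP-D3(BJ)/def2-SVP in the gas phase. The blind forecast of 22.5 kcal/mol for the barrier in electronic energy above the separated molecules at ωB97M-V/def2-TZVP//B3LYP-D3(BJ)/def2-SVP in the gas phase was 2.5 kcal/mol too high. For the step as a whole the calculation gives a reaction energy of -31.7 kcal/mol between the separate, relaxed molecules of the two sides, in electronic energy at ωB97M-V/def2-TZVP//B3LYP-D3(BJ)/def2-SVP in the gas phase.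

Now the geometry of the saddle point, one new bond at a time. The optimised structure has an N7-C2 distance of 2.17 Å at the transition state. The forecast of 2.15 Å for N7-C2 was 0.02 Å too short, which counts as a hit. The second new bond stands at an N3-C6 distance of 2.12 Å. The forecast of 2.35 Å for N3-C6 was 0.23 Å too long. In the finished ring the calculation has an N7-C2 distance of 1.46 Å at the product end of the path and an N3-C6 distance of 1.49 Å.

What remains is the electronic picture of the saddle point. The bond orders are of Wiberg's kind, in the IAO basis and the charges are IAO charges, at B3LYP-D3(BJ)/def2-SVP. Between the two molecules, partner A has taken up 0.10 e of charge at the transition state, and partner B has given up 0.10 e of charge at the transition state. The new bonds appear with a bond order of 0.32 for N7-C2 at the transition state and a bond order of 0.36 for N3-C6. The old framework shows a bond order of 1.39 for N7-N8, a bond order of 1.55 for C2-C6 and a bond order of 2.08 for N3-N8. Measured along the path, N7-C2 has made 32% of its change in bond order, and N3-C6 has made 37% of its change in bond order. The two forming bonds have made 35% of their change in bond order on average. The blind forecast that the transition state would be central does not hold: the transition state is early.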